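The bonds to be made and broken all stand in `COC(=O)[C:6](C)=[C:4]=O.C1C[CH:9]=[CH:3]1>>COC(=O)[C@:6]1(C)[C:4](=O)[C@H:3]2CC[C@@H:9]12`: C6-C9 and C4-C3 are the new bonds, and C6-C4 and C3-C9 each drop to a single bond. So what do you have on each side of the arrow? On the left sits the ketene `COC(=O)[C:6](C)=[C:4]=O`. Its C4 carries the oxygen and is doubly bonded both to that oxygen and to C6, so C4 has two double bonds and no hydrogen. C6 carries a methyl group and the ester group, and it has no hydrogen either. The other partner is the cyclobutene `[CH:9]1=[CH:3]CC1`, a ring of four carbons. C3 and C9 are its two alkene carbons, each with one hydrogen, and two methylene groups complete the ring. That ring is symmetrical as drawn, so it makes no difference which alkene carbon you call C9.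

Now follow the atoms into the product, `COC(=O)[C@:6]1(C)[C:4](=O)[C@H:3]2CC[C@H:9]21`. Where does each carbon end up? C6 takes C9 as a neighbour and keeps its methyl and ester groups, so it now has four carbon neighbours. C4 takes C3 as a neighbour and keeps its oxygen as a ketone carbonyl. C3 and C9 each keep their hydrogen and stay bonded to their methylene groups. Nothing leaves: every atom of both partners is still there. The atoms C6, C4, C3 and C9 now close a new four-membered ring. That ring shares one bond with the old ring, so you have two four-membered rings fused to each other. How many stereocentres does the drawing show? Three: C6, C3 and C9.

How high is the climb to the saddle point that connects these structures?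

Energies are electronic, at B3LYP-D3(BJ)/def2-SVP; the barrier is counted from the complex of the two partners; each number in a solvent rests on single points at the gas-phase geometries and is set against the gas phase; 0.5 kcal/mol or less counts as about the same. For this step the calculation gives a barrier of 17.4 kcal/mol in the gas phase. The conductor-like model lowers the barrier by 2.7 kcal/mol in acetonitrile and lowers it by 1.4 kcal/mol in toluene. SMD lowers the barrier by 2.5 kcal/mol in acetonitrile and lowers it by 1.2 kcal/mol in toluene. Which of the two continuum models is used, the conductor-like one or SMD, moves the barrier by no more than 0.5 kcal/mol for either solvent. By charge is meant the IAO charge. The labelled atoms are C6 and C4 of the ketene and C3 and C9 of the cyclobutene, and at them C6-C9 and C4-C3 form while C6-C4 and C3-C9 each drop to a single bond. The labelled atoms bear 0.41 e less charge, whatever its sign, at the transition state than at the reactant end of the path. In every 100 steps computed alike whose labelled atoms bear over 0.10 e less charge, signs aside, at the transition state, acetonitrile in the conductor-like model lowers the barrier in 31, raises it in 33 and leaves it about the same in 36: this step belongs to the 31 with the lower barrier; in SMD acetonitrile lowers this step's barrier.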